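`C[Si:9](C)(C)[N:6](c1ccc(C#N)cc1)[CH:1]=[O:8]`

Silicon Si9 carries three methyl groups and is bonded to N6. N6 also bears the formyl carbon C1 and a benzene ring with a cyano group in the para position, and C1 is doubly bonded to O8. The step as drawn is `C[Si:9](C)(C)[N:6](c1ccc(C#N)cc1)[CH:1]=[O:8]>>C[Si:9](C)(C)[O:8]/[CH:1]=[N:6]/c1ccc(C#N)cc1`. As drawn, from left to right, this step is a 1,3-shift of a silyl group from nitrogen to oxygen. Si9-O8 forms and Si9-N6 breaks, while C1-O8 drops to a single bond and N6-C1 rises to a double bond.

From these structures, the forecaster pictured Si9 bound to both N6 and O8 at the saddle point. The forecaster reasoned that silicon would tolerate such a five-coordinate arrangement readily. The forecaster argued that partial negative charge on O8 would help it reach for Si9. It reasoned that the cyano-bearing ring would make N6 a poorer donor and weaken Si9-N6. The forecaster expected Si9-O8 to change earlier than Si9-N6. The forecaster judged that one silicon bridging two heteroatoms would be inherently balanced, and it concluded that the transition state should be central. The forecaster assumed that the small ring would be the main cost in the barrier. The forecaster expected a facile shift in a single smooth stage, with no intermediate along the way.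

Throughout, barriers are counted from the minimum at the reactant end of the path; unless something else is named they are given in electronic energy, in the gas phase, at B3LYP-D3(BJ)/def2-SVP. Bond orders are Wiberg bond orders in the IAO basis. The atoms to watch on the climb are Si9, O8 and N6. Around Si9, 25% into the stretch of the path in which the bonds change, the electronic energy at B3LYP-D3(BJ)/def2-SVP in the gas phase stands at 17.3 kcal/mol above the minimum at the reactant end of the path; Si9-O8 is 2.27 Å long (bond order 0.21), Si9-N6 is 1.99 Å long (0.56).

Where does the transition state lie? The transition state comes at 39% of the stretch of the path in which the bonds change. As to its place, the blind forecast that the transition state would be central holds: judged by how far the bond changes have come, the transition state is central.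

How high is the saddle point? The calculation gives a barrier of 19.6 kcal/mol in electronic energy above the minimum at the reactant end of the path at B3LYP-D3(BJ)/def2-SVP in the gas phase. Beside it stands a barrier of 18.2 kcal/mol in electronic energy above the minimum at the reactant end of the path at ωB97M-V/def2-TZVP//B3LYP-D3(BJ)/def2-SVP in the gas phase. The blind forecast of 24.0 kcal/mol for the barrier in electronic energy above the minimum at the reactant end of the path at B3LYP-D3(BJ)/def2-SVP in the gas phase came out 4.4 kcal/mol too high.

The two bonds at silicon come next. Si9-O8 reaches half of its change at 37% of the stretch of the path in which the bonds change, and Si9-N6 reaches half of its change at 44% of that stretch. On the sequence, the blind forecast that Si9-O8 would change before Si9-N6 along the path has the numbers leaning its way: they put Si9-O8 ahead, though not by enough on every measure for a firm call. The forecast that the path would run in one stage holds: the path runs in one stage.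

Beyond the saddle point, Si9 is the atom to watch once more. 100% into the stretch of the path in which the bonds change, the electronic energy at B3LYP-D3(BJ)/def2-SVP in the gas phase stands at 6.5 kcal/mol above the minimum at the reactant end of the path; Si9-O8 is 1.77 Å long (bond order 0.65), Si9-N6 is 2.69 Å long (0.07). The point at 100% of that stretch is not the path's end: its energy stands 5.6 kcal/mol above the minimum at the product end of the path. The calculation finds a reaction energy in electronic energy between the minima at the two ends of the path at B3LYP-D3(BJ)/def2-SVP in the gas phase that comes to 0.9 kcal/mol.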